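What could the forecaster see, and what not? It saw the drawn structures, the list of bonds that change, and the question; it saw no number. The reactant is `C=[C:8]1O[C@H:2]1[N:1]=[C:9]=N`, a three-membered ring of C8, the oxygen and C2, with N1 attached to C2 and C9 next to N1. The product is `[H]/N=[C:9]1\[N:1]=[CH:2]O[C:8]1=C`, a five-membered ring of C9, N1, C2, the oxygen and C8. Between the two pictures C8-C2 breaks and C8-C9 forms, so the oxygen keeps both of its carbon neighbours. In the drawing C2-N1 rises to a double bond and C9-N1 drops to a single bond. The four reacting atoms C8, C2, N1 and C9 form a ring of four at the saddle point.

What did the forecaster make of this? The forecaster reasoned that opening the small ring and closing a five-membered one should release a great deal of energy. It reasoned that the cost would be the stretching of a carbon-carbon bond within the small ring, and that donation from the oxygen should soften this cost. The breaking bond was expected to be well stretched at the saddle point. The forming bond was expected to be somewhat longer, because in the forecaster's view the swinging carbon would have to approach C9 before binding. From the expected release of energy the forecaster concluded that the transition state should be central. The forecaster judged that the barrier should come out below what a bare shift of this kind would demand.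

What has to be known to test this? The geometry comes before anything else. For the saddle point the calculation gives C8-C2 at 1.67 Å and C8-C9 at 1.92 Å at the transition state. Lengths alone do not say how much bonding each contact carries, and for that a convention is needed: the bond orders are of Wiberg's kind, in the IAO basis and the charges are IAO charges, at B3LYP-D3(BJ)/def2-SVP on the data set's geometries. With it the calculation gives a bond order of 0.58 for C8-C2 at the transition state and a bond order of 0.42 for C8-C9. How do the two compare as shares of their change? On that question C8-C2 stands at 42% of its change in bond order, and C8-C9 stands at 41% of its change in bond order. The two bonds that flank N1 are the next thing to ask about, and for them the calculation gives a bond order of 1.43 for C9-N1 and a bond order of 1.24 for C2-N1.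

How high is the saddle point? A convention is needed here too: barriers are counted from the reactant as the data set optimised it on its own; unless something else is named they are given in electronic energy, in the gas phase, at B3LYP-D3/TZVP. The energies are the RGD1 data set's own, at B3LYP-D3/TZVP; the set assigned the saddle point to this reaction with a trained classifier and reports no path followed from it at a DFT level; bond orders and charges are ours, at B3LYP-D3(BJ)/def2-SVP on the data set's geometries. The data set lists this step in the opposite direction: the side told here as the reactant is the one that it lists as the product, and the barrier told here is counted from the data set's own energies of the saddle point and of that side. For the climb the calculation gives a barrier in electronic energy at B3LYP-D3/TZVP in the gas phase (above the reactant as the data set optimised it on its own) that comes to 60.5 kcal/mol. What does the step return? The calculation gives a reaction energy of -37.1 kcal/mol in electronic energy at B3LYP-D3/TZVP in the gas phase (between the molecules of the two sides, each as the data set optimised it on its own). For the way back it gives a reverse barrier in electronic energy at B3LYP-D3/TZVP in the gas phase (above the product as the data set optimised it on its own) that comes to 97.6 kcal/mol.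

Now the verdicts, item by item. On the breaking bond: the blind forecast of 2.05 Å for C8-C2 at the transition state is 0.38 Å longer than the calculated value. On the forming bond: the forecast of 2.25 Å for C8-C9 is 0.33 Å longer than the calculated value. On the place of the saddle point between the two sides: the blind forecast that the transition state would be central holds: this is a central transition state. On the height of the climb: the blind forecast of 27.0 kcal/mol for the barrier in electronic energy at B3LYP-D3/TZVP in the gas phase (above the reactant as the data set optimised it on its own) lies 33.5 kcal/mol under the calculated value.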